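`CC[N+:8](=[CH2:7])[O-:3].O=C1OC[CH:6]=[CH:4]1>>CC[N:8]1[CH2:7][C@H:6]2COC(=O)[C@H:4]2[O:3]1`

`COC(=O)C[N+:8](=[CH2:7])[O-:3].O=C1OC[CH:6]=[CH:4]1>>COC(=O)C[N:8]1[CH2:7][C@H:6]2COC(=O)[C@H:4]2[O:3]1`

Taken from left to right as drawn, the one reaction is a 1,3-dipolar cycloaddition of a nitrone to an alkene and so is the other.

The ethyl member and the (methoxycarbonyl)methyl member share one molecule on the left-hand side: `O=C1[CH:4]=[CH:6]CO1`, a five-membered ring with a carbonyl group and a ring oxygen, in which C6 and C4 are joined by a double bond. Beside it stands a nitrone, in which N8 carries a positive formal charge, O3 carries a negative one, and C7 is a methylene end doubly bonded to N8: `[CH2:7]=[N+:8]([O-:3])CC` in the ethyl member, `[CH2:7]=[N+:8]([O-:3])CC(=O)OC` in the (methoxycarbonyl)methyl member. The right-hand side of each reaction is one neutral molecule: `CC[N:8]1[CH2:7][C@H:6]2COC(=O)[C@H:4]2[O:3]1` in the ethyl member, `COC(=O)C[N:8]1[CH2:7][C@H:6]2COC(=O)[C@H:4]2[O:3]1` in the (methoxycarbonyl)methyl member. Two bonds are new there: C7-C6 forms and O3-C4 forms. C7-N8 drops to a single bond, and C6-C4 drops to a single bond. The formal charges on N8 and O3 are gone. The atoms O3, N8, C7, C6 and C4 now make up a ring of five atoms, which shares C6 and C4 with the original ring. The one group that is changed is the group on N8: ethyl in the ethyl member, (methoxycarbonyl)methyl in the (methoxycarbonyl)methyl member. On each side of both reactions it sits directly on N8, an atom whose bond to C7 changes. In the (methoxycarbonyl)methyl member, the ester group stands beyond the methylene carbon attached to N8.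

Two reaction energies within 1.0 kcal/mol of each other are too close to call; otherwise the more negative one is named as the lower; in the solvent model no structure is relaxed again: reactants and products stand as optimised in the gas phase; a reaction energy is, for both members, the difference between the separate, relaxed molecules of the two sides, left-hand side subtracted from right-hand side; only the medium changes; the reaction energies stay electronic and at B3LYP-D3(BJ)/def2-SVP. Taken in the gas phase, the reaction energy is -26.6 kcal/mol in the ethyl member's case and -28.1 kcal/mol in the (methoxycarbonyl)methyl member's; the difference comes to 1.5 kcal/mol, and the lower value belongs to the (methoxycarbonyl)methyl member. In a conductor-like polarizable continuum model of acetonitrile the reaction energy of the ethyl member is -22.7 kcal/mol and that of the (methoxycarbonyl)methyl member -22.8 kcal/mol; the two differ by 0.1 kcal/mol: too close to call. The (methoxycarbonyl)methyl member's reaction energy less the ethyl member's equals the energy of an exchange on paper, in which the (methoxycarbonyl)methyl member's reaction runs forwards and the ethyl member's backwards. As the medium changes, the ethyl member's reaction energy shifts by +3.9 kcal/mol, the (methoxycarbonyl)methyl member's by +5.3 kcal/mol; the difference was -1.5 kcal/mol and becomes -0.1 kcal/mol: a change of 1.4 kcal/mol. In this class, where 286 pairs of 353 reactions are counted, one reaction energy shifts by 3.9 kcal/mol and a pair's difference by 0.7 kcal/mol (median sizes); in eight pairs out of ten the difference changes by 1.4 kcal/mol at most; 195 pairs can be ranked in the gas phase, and in the conductor-like model of acetonitrile the ranking is unchanged in 161, reversed in none and lost, as too close, in 34; this pair was itself counted. If a further pair from the class is to be judged, carry the difference in the gas phase over unchanged; eight times out of ten the difference in the conductor-like model of acetonitrile lies within 1.4 kcal/mol of that; in 161 of the 195 ranked pairs the lower member stays the same; for a single reaction energy the median shift is 3.9 kcal/mol, two times the difference's 0.7 kcal/mol or more; the accuracy of the continuum model is not what these counts test. Carried over unchanged, this pair's difference would be off by 1.4 kcal/mol, within the 1.4 kcal/mol allowed; and a ranking is possible in the gas phase (the (methoxycarbonyl)methyl member lower) but not in the conductor-like model of acetonitrile.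

How often such an estimate holds was counted on some computed cases of the class; for further cases it may hold less often.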